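`CC[C:2]#[N+:5][N-:8]C.c1coc([C:6]#[N:4])n1`

Which bonds must be made and which broken among C2, N5, N8, C6 and N4 in `CC[C:2]#[N+:5][N-:8]C.c1coc([C:6]#[N:4])n1>>CC[c:2]1[n:5][n:8](C)[c:6](-c2ncco2)[n:4]1`? The step drawn here, read from left to right, is a 1,3-dipolar cycloaddition of a nitrile imine to a nitrile. Look at the left side, where you have two molecules. The one with the formal charges, `CC[C:2]#[N+:5][N-:8]C`, is an open chain: C2 carries an ethyl group and a triple bond to N5, N5 bears the formal plus charge, and its neighbour N8 bears the formal minus charge and a methyl group. The other, `[N:4]#[C:6]c1ncco1`, is a five-membered oxazole ring with one oxygen and one nitrogen, and the ring carbon between those two atoms carries a cyano group, in which C6 is triply bonded to N4. What stands on the right? One molecule, `CC[c:2]1[n:4][c:6](-c2ncco2)[n:8](C)[n:5]1`, a triazole: a five-membered ring of C2, N5, N8, C6 and N4 with no formal charges, and N4 and N5 carry no substituent. Which bonds are new? C2-N4 forms and N8-C6 forms. And what is gone? No atom pair comes apart, but the two triple bonds are gone: C2-N5 and N4-C6 are each drawn as ring bonds on the right. A reaction energy is the difference between the separate, relaxed molecules of the two sides; electronic energies in the gas phase are used throughout; one set of geometries, optimised at B3LYP-D3(BJ)/def2-SVP, serves both levels. The reaction energy of this step is -92.5 kcal/mol at B3LYP-D3(BJ)/def2-SVP, -83.9 kcal/mol at B3LYP-D3(BJ)/def2-TZVP; the shift is +8.6 kcal/mol. Among the 63 steps counted for this class, the median shift is +9.2 kcal/mol and eight of ten fall between +8.1 kcal/mol and +10.5 kcal/mol; among those counted, this step lies inside that span. On a further step of the class, its reaction energy at B3LYP-D3(BJ)/def2-SVP plus 9.2 kcal/mol stands for the one at B3LYP-D3(BJ)/def2-TZVP, give or take 1.3 kcal/mol, as far as that span reaches from the median; that margin is on the change of level alone. Applied to this step, the rule turns -92.5 kcal/mol into -83.3 kcal/mol (plus 9.2 kcal/mol); the value computed at B3LYP-D3(BJ)/def2-TZVP is -83.9 kcal/mol, 0.6 kcal/mol away, inside the margin.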